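Two bonds have to be made in `C/[CH:2]=[CH:4]/[CH:9]=[CH2:6].CCOC[CH:8]=[O:7]>>CCOC[C@H:8]1[C@@H:2](C)[CH:4]=[CH:9][CH2:6][O:7]1`: C2-C8 and C6-O7. In the same step C2-C4, C9-C6 and C8-O7 each drop to a single bond, and C4-C9 rises to a double bond. The step drawn here, read from left to right, is a hetero-Diels-Alder reaction of a diene with a heterodienophile.

Let us read the product off the board: in `CCOC[C@H:8]1[C@@H:2](C)[CH:4]=[CH:9][CH2:6][O:7]1` a six-membered ring runs through C8, C2, C4, C9, C6 and O7, with the methyl group on C2 and the ethoxymethyl group on C8.

Now to the structures we work with. The saddle point and the minima on both sides are optimised at B3LYP-D3(BJ)/def2-SVP in the gas phase, and every other level on our list is a single point on those geometries. At the saddle point the reacting atoms form a ring of six atoms, and the shape is endo.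

We have three questions for the board. How high is the barrier at the geometry's own level? What is the reaction energy there? And how far does each number differ when we take these structures to other levels?

Unless the sentence names something else, read every energy as electronic energy at B3LYP-D3(BJ)/def2-SVP in the gas phase and every barrier as measured from the separated molecules. For the climb from the two molecules to the saddle point, the calculation gives a 19.2 kcal/mol barrier above the separated molecules, in electronic energy at B3LYP-D3(BJ)/def2-SVP in the gas phase. The step from reactants to product comes to a -26.1 kcal/mol reaction energy between the separate, relaxed molecules of the two sides, in electronic energy at B3LYP-D3(BJ)/def2-SVP in the gas phase.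

Now the single points, one functional after another, and within each functional one basis set after another. We begin with B3LYP-D3(BJ)/6-31G(d), which keeps the functional and changes the basis set. For the saddle point we have an 18.7 kcal/mol barrier above the separated molecules, in electronic energy at B3LYP-D3(BJ)/6-31G(d)//B3LYP-D3(BJ)/def2-SVP in the gas phase. The step comes to a -25.8 kcal/mol reaction energy between the separate, relaxed molecules of the two sides, in electronic energy at B3LYP-D3(BJ)/6-31G(d)//B3LYP-D3(BJ)/def2-SVP in the gas phase. Going from B3LYP-D3(BJ)/def2-SVP to B3LYP-D3(BJ)/6-31G(d)//B3LYP-D3(BJ)/def2-SVP, in electronic energy in the gas phase, moves the barrier, counted from the separated molecules, by 0.5 kcal/mol: the two values count as about the same.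

We turn to M06-2X/6-31G(d), a new functional on that same basis set. For the saddle point we write down a 20.7 kcal/mol barrier above the separated molecules, in electronic energy at M06-2X/6-31G(d)//B3LYP-D3(BJ)/def2-SVP in the gas phase. The step comes to a -33.2 kcal/mol reaction energy between the separate, relaxed molecules of the two sides, in electronic energy at M06-2X/6-31G(d)//B3LYP-D3(BJ)/def2-SVP in the gas phase. Going from B3LYP-D3(BJ)/def2-SVP to M06-2X/6-31G(d)//B3LYP-D3(BJ)/def2-SVP, in electronic energy in the gas phase, raises the barrier, counted from the separated molecules, by 1.5 kcal/mol.

Keeping that functional, we write M06-2X/def2-TZVP as the next line on the board. The saddle point now carries a 25.0 kcal/mol barrier above the separated molecules, in electronic energy at M06-2X/def2-TZVP//B3LYP-D3(BJ)/def2-SVP in the gas phase. Beside it stands a -26.9 kcal/mol reaction energy between the separate, relaxed molecules of the two sides, in electronic energy at M06-2X/def2-TZVP//B3LYP-D3(BJ)/def2-SVP in the gas phase. Going from B3LYP-D3(BJ)/def2-SVP to M06-2X/def2-TZVP//B3LYP-D3(BJ)/def2-SVP, in electronic energy in the gas phase, raises the barrier, counted from the separated molecules, by 5.8 kcal/mol.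

The final line is PBE0-D3(BJ)/def2-TZVP, another functional on that basis set. The saddle point carries a 21.1 kcal/mol barrier above the separated molecules, in electronic energy at PBE0-D3(BJ)/def2-TZVP//B3LYP-D3(BJ)/def2-SVP in the gas phase. Beside it stands a -27.9 kcal/mol reaction energy between the separate, relaxed molecules of the two sides, in electronic energy at PBE0-D3(BJ)/def2-TZVP//B3LYP-D3(BJ)/def2-SVP in the gas phase. Going from B3LYP-D3(BJ)/def2-SVP to PBE0-D3(BJ)/def2-TZVP//B3LYP-D3(BJ)/def2-SVP, in electronic energy in the gas phase, raises the barrier, counted from the separated molecules, by 1.9 kcal/mol.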